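Notes to self on one step: `COC[C:2]#[N+:8][C-:7](C)[CH:1]=[CH2:4]>>COC[C:2]1=[N:8][C:7](C)=[CH:1][CH2:4]1`. C2 carries a methoxymethyl group and sits in a triple bond to N8, which bears the formal plus charge. C7, bonded to N8, bears the formal minus charge and carries a methyl group and a vinyl group made up of C1 and C4. C4 is the methylene end of that vinyl group, and it is the atom C2 has to reach.

As drawn, from left to right, this step is a 1,5-electrocyclisation of a C-vinyl nitrile ylide.

The new bond is C2-C4, and it closes a ring through N8, C7 and C1. In the same step C7-C1 rises to a double bond, C1-C4 drops to a single bond and C2-N8 drops to a double bond. The drawn product is a five-membered ring with one nitrogen in it, the methoxymethyl group and the methyl group still in place, and the formal charges gone.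

One saddle point, several correct barrier numbers: these notes keep them apart. How high is the saddle point above the reactant? How far does that number move from one kind of energy to the next?

Unless something else is named, an energy here is an electronic energy at ωB97M-V/def2-TZVP on geometries from B3LYP-D3(BJ)/def2-SVP in the gas phase and a barrier is counted from the reactant at its lowest located minimum. The calculation finds a barrier of 10.1 kcal/mol in electronic energy above the reactant at its lowest located minimum at ωB97M-V/def2-TZVP//B3LYP-D3(BJ)/def2-SVP in the gas phase.

Zero-point energy is the vibrational energy a molecule keeps even in its lowest vibrational state. With that term included, the step shows a barrier of 9.7 kcal/mol in electronic energy with zero-point energy above the reactant at its lowest located minimum at ωB97M-V/def2-TZVP//B3LYP-D3(BJ)/def2-SVP in the gas phase. Enthalpy brings a barrier of 9.1 kcal/mol in enthalpy above the reactant at its lowest located minimum at ωB97M-V/def2-TZVP//B3LYP-D3(BJ)/def2-SVP in the gas phase. Next comes a barrier of 10.5 kcal/mol in free energy (harmonic, 1 atm) above the reactant at its lowest located minimum at ωB97M-V/def2-TZVP//B3LYP-D3(BJ)/def2-SVP in the gas phase. Treating the low modes differently gives a barrier of 10.3 kcal/mol in free energy (low modes after Grimme, 1 atm) above the reactant at its lowest located minimum at ωB97M-V/def2-TZVP//B3LYP-D3(BJ)/def2-SVP in the gas phase. Changing the standard state gives a barrier of 10.3 kcal/mol in free energy (low modes after Grimme, 1 M) above the reactant at its lowest located minimum at ωB97M-V/def2-TZVP//B3LYP-D3(BJ)/def2-SVP in the gas phase, and its harmonic counterpart is a barrier of 10.5 kcal/mol in free energy (harmonic, 1 M) above the reactant at its lowest located minimum at ωB97M-V/def2-TZVP//B3LYP-D3(BJ)/def2-SVP in the gas phase.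

Now, where does the step lead? The step has a reaction energy that comes to -51.3 kcal/mol in electronic energy between the minima at the two ends of the path at ωB97M-V/def2-TZVP//B3LYP-D3(BJ)/def2-SVP in the gas phase. The path shows a reaction energy that comes to -42.7 kcal/mol in electronic energy between the minima at the two ends of the path at B3LYP-D3(BJ)/def2-SVP in the gas phase.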